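The bonds to be made and broken are read from the drawn reaction: `O=C1CC[N+:7](=[CH2:3])[N-:6]1.C[C:8]#[C:5]CC#N>>C[C:8]1=[C:5](CC#N)[N:6]2C(=O)CC[N:7]2[CH2:3]1`. As drawn, from left to right, this step is a 1,3-dipolar cycloaddition of an azomethine imine to an alkyne.

C3-C8 and N6-C5 are the two bonds that form, and no bond breaks outright. C3-N7 drops to a single bond, and the triple bond C8-C5 becomes a double bond. The azomethine imine is a five-membered ring of N6, N7, two methylene carbons and a carbonyl carbon. N6 bears the formal negative charge and is bonded to the carbonyl carbon. N7 bears the formal positive charge and carries C3, an exocyclic methylene carbon, by a double bond. The alkyne is internal: C8 carries a methyl group and C5 a cyanomethyl group, with one methylene carbon between C5 and the cyano group. In the product, C3 is a ring methylene carbon between N7 and C8. The new five-membered ring consists of N6, N7, C3, C8 and C5, and it shares the nitrogen-nitrogen bond with the original ring. Both formal charges are absent from the product.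

A barrier is counted from the separated molecules; every structure stays as optimised in the gas phase; a solvent model changes the energy alone; one level serves throughout, B3LYP-D3(BJ)/def2-SVP, and the energies are electronic. For this step a barrier of 4.1 kcal/mol in the gas phase stands beside one of 7.4 kcal/mol in a conductor-like polarizable continuum model of toluene: a change of +3.3 kcal/mol. With 187 steps of this class counted, the median shift of the barrier is +1.7 kcal/mol; eight of ten lie between +1.0 kcal/mol and +3.0 kcal/mol; this step, itself counted, lies above that span. Should a further step of the class come up, to get the barrier in the conductor-like model of toluene, add 1.7 kcal/mol to the one in the gas phase, plus or minus 1.3 kcal/mol, the farthest that the span runs from its median; the margin is on the shift alone, not on how true the continuum model is; more than half of the median shift is margin here (1.3 kcal/mol of 1.7 kcal/mol): the direction carries to a further step, the size much less so. Carried out on this step, the rule gives 4.1 kcal/mol plus 1.7 kcal/mol, that is 5.8 kcal/mol, and the calculation in the conductor-like model of toluene has 7.4 kcal/mol; the two lie 1.6 kcal/mol apart, outside the margin; without the 1.7 kcal/mol of the rule the gap is 3.3 kcal/mol.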